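The methyl member: `F[C:6]([CH:5]=[C:2]=[O:7])=[O:3].C[CH:8]=[O:1]>>C[C@H:8]1[O:3][C:6](F)=[CH:5][C:2](=[O:7])[O:1]1`
The hydrogen member: `F[C:6]([CH:5]=[C:2]=[O:7])=[O:3].[CH2:8]=[O:1]>>F[C:6]1=[CH:5][C:2](=[O:7])[O:1][CH2:8][O:3]1`

Taken from left to right as drawn, each of the two reactions is a [4+2] cycloaddition of an alpha-oxoketene with a carbonyl compound to a 1,3-dioxin-4-one.

Same in both: the left-hand side has the alpha-oxoketene, a chain with fluorine and O3 on C6, then C5, then the ketene carbon C2 carrying O7. Next to it stands the carbonyl compound, with C8 double-bonded to O1. The right-hand side is one molecule containing a six-membered ring. Reading round that ring: C8, O3, C6, C5, C2, O1, and back to C8. New on the right, in both members: the bonds O3-C8 and C2-O1. On the left, O3-C6, C5-C2 and C8-O1 are double; each drops to a single bond. C6-C5 rises to a double bond. The one changed group sits on C8: methyl in the methyl member, hydrogen in the hydrogen member. C8 is itself an atom whose bonds change, on the left-hand side as on the right-hand side.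

Structures are not part of the comparison: reactants and products are those optimised at B3LYP-D3(BJ)/def2-SVP for both levels; a difference of 1.0 kcal/mol or less is too close to call; above that, the lower reaction energy is the more negative or less positive one; for both members the reaction energy is taken between the separate, relaxed molecules of the two sides, right-hand side less left-hand side; the reaction energies compared are electronic ones, for the gas phase.

The reaction energies at B3LYP/def2-SVP are -16.7 kcal/mol (the methyl member) and -19.3 kcal/mol (the hydrogen member); the hydrogen member's reaction energy is the lower of the two, by 2.6 kcal/mol.

For the reaction energy at B3LYP-D3(BJ)/def2-SVP the calculation returns -21.1 kcal/mol for the methyl member and -23.0 kcal/mol for the hydrogen member, so that the hydrogen member lies 1.9 kcal/mol lower.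

The difference, the hydrogen member's reaction energy less the methyl member's, is itself a reaction energy: that of a formal exchange, the hydrogen member's reaction run forwards and the methyl member's run backwards.

On going from B3LYP/def2-SVP to B3LYP-D3(BJ)/def2-SVP the reaction energy of the methyl member shifts by -4.4 kcal/mol, the one of the hydrogen member by -3.7 kcal/mol; with its sign, the difference is -2.6 kcal/mol before and -1.9 kcal/mol after the change, 0.7 kcal/mol apart.

For this class the count runs over 828 pairs, which draw on 470 reactions: this change of level shifts a reaction energy by 5.6 kcal/mol and the difference within a pair by 0.5 kcal/mol, median sizes; in eight pairs out of ten the difference changes by at most 1.1 kcal/mol; 572 pairs can be ranked at B3LYP/def2-SVP, and at B3LYP-D3(BJ)/def2-SVP the ranking is unchanged in 503, reversed in 1 and lost, as too close, in 68; this pair was itself counted for the class.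

If a further pair from the class is to be judged, the difference at B3LYP-D3(BJ)/def2-SVP can be put equal to the one at B3LYP/def2-SVP, a rule that is off by 1.1 kcal/mol or less eight times out of ten; of the 572 ranked pairs the ranking survives in 503; one reaction energy alone shifts by 5.6 kcal/mol in the median, at least double the 0.5 kcal/mol of a difference; what is measured is the change of level, not the error of either level.

The rule, applied to this pair, misses by 0.7 kcal/mol, within the 1.1 kcal/mol allowed; at B3LYP/def2-SVP as at B3LYP-D3(BJ)/def2-SVP, the lower reaction energy belongs to the hydrogen member.

How often such an estimate holds was counted on some computed cases of the class; for further cases it may hold less often.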